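`CC(C)/[CH:6]=[S+:2]/[O-:7].C/[CH:1]=[CH:4]\C=O`

Five atoms make up the ring in which the bonds change: C6, S2 and O7 from one partner, C1 and C4 from the other. Here is the reaction as drawn: `CC(C)/[CH:6]=[S+:2]/[O-:7].C/[CH:1]=[CH:4]\C=O>>CC(C)[C@H:6]1[S:2][O:7][C@H:1](C)[C@@H:4]1C=O`.

As drawn, from left to right, this step is a 1,3-dipolar cycloaddition of a sulfine (a thiocarbonyl oxide) to an alkene.

Take the partners one at a time. In `CC(C)/[CH:6]=[S+:2]/[O-:7]`, C6 carries an isopropyl group and one hydrogen and is double-bonded to S2, which holds a formal positive charge; O7 is bonded to S2 and carries a formal negative charge. In `C/[CH:1]=[CH:4]\C=O`, C1 and C4 are joined by a double bond, C1 carries a methyl group and C4 carries the aldehyde group.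

The drawn product is `CC(C)[C@H:6]1[S:2][O:7][C@H:1](C)[C@@H:4]1C=O`, a closed ring with no formal charges. Two bonds form, C6-C4 and O7-C1. C6-S2 drops to a single bond, and so does C4-C1. Reading the ring round, S2 stands between C6 and O7, the carbon with the methyl group is bonded to O7, and the carbon with the aldehyde group is bonded to C6. C6, C1 and C4 are all drawn with defined stereochemistry. The transition state in this calculation has the exo shape, with the aldehyde's carbonyl group s-trans to the reacting C4-C1 double bond.

Anyone planning this reaction has three questions. Does the path stop at an intermediate on its way across? Where along the stretch of bond change does the transition state lie? And how high is it?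

For the numbers that come, energies are given in electronic energy at B3LYP-D3(BJ)/def2-SVP in the gas phase, unless something else is named, and a barrier is counted from the complex of the two partners. For the bonds, the bond orders are of Wiberg's kind, in the IAO basis and the charges are IAO charges. On the matter of an intermediate, the path runs in one stage.

Now follow the two distances across the ring, C6-C4 and O7-C1, each with its bond order. 2% into the stretch of the path in which the bonds change, the electronic energy at B3LYP-D3(BJ)/def2-SVP in the gas phase stands at 4.5 kcal/mol above the complex of the two partners; C6-C4 is 2.83 Å long (bond order 0.04), O7-C1 is 2.55 Å long (0.07).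

Next comes the top of the climb, the place that a chemist pays for. The transition state comes at 49% of the stretch of the path in which the bonds change, and judged by how far the bond changes have come, the transition state is early. The step costs a 13.8 kcal/mol barrier in electronic energy above the complex of the two partners at B3LYP-D3(BJ)/def2-SVP in the gas phase. Beside it stands a 21.4 kcal/mol barrier in electronic energy above the complex of the two partners at ωB97M-V/def2-TZVP//B3LYP-D3(BJ)/def2-SVP in the gas phase.

Now read the same two distances again, at the point right behind the top.

50% into the stretch of the path in which the bonds change, the electronic energy at B3LYP-D3(BJ)/def2-SVP in the gas phase stands at 13.8 kcal/mol above the complex of the two partners; C6-C4 is 2.32 Å long (bond order 0.33), O7-C1 is 1.97 Å long (0.42). The point at 50% of that stretch is not the path's end: its energy stands 45.2 kcal/mol above the minimum at the product end of the path. The step has a reaction energy of -31.4 kcal/mol in electronic energy between the minima at the two ends of the path at B3LYP-D3(BJ)/def2-SVP in the gas phase. Oxidised sulfur needs a larger basis than def2-SVP. With the geometries unchanged, a better level, ωB97M-V/def2-TZVP, gives this step a reaction energy of -28.4 kcal/mol.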